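Start with the groups at the reacting atoms, as the drawing has them: `COC(=O)[c:9]1c(=O)o[cH:5][cH:4][cH:2]1.CC(=O)O[CH:1]=[CH2:6]>>COC(=O)[C@:9]12C(=O)O[C@H:5]([CH:4]=[CH:2]1)[CH2:6][C@@H:1]2OC(C)=O`. As drawn, from left to right, this step is a Diels-Alder reaction of a 2-pyrone with an alkene.

The pyrone is a six-membered ring of five carbons and one oxygen, and it is a lactone: the ring oxygen is bonded to a carbonyl carbon. C9 carries a methyl ester, stands next to that ring carbonyl and has no hydrogen of its own. C5 carries one hydrogen and stands next to the ring oxygen. Between C9 and C5 lie C2 and C4, each with one hydrogen. The partner is vinyl acetate: C1 carries the acetate oxygen and one hydrogen, and C6 is the methylene end.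

The product is a single bridged lactone. Two bonds form: C9-C1 and C5-C6. C9-C2 drops to a single bond. C4-C5 drops to a single bond. C1-C6 drops to a single bond. C2-C4 rises to a double bond. In the product, C9 has four carbon neighbours: the ester carbon, the lactone carbonyl carbon, C2 and C1. C5 is bonded to the ring oxygen, C4, C6 and its hydrogen. C1 is bonded to the acetate oxygen, C9, C6 and its hydrogen. C9 and C5 are the bridgeheads, linked by three bridges of two atoms each: C2 with C4, C1 with C6, and the lactone carbonyl carbon with the ring oxygen. The product is drawn with a defined configuration at C9, C5 and C1.

By reaction energy is meant the difference between the separate, relaxed molecules of the two sides; one set of geometries, optimised at B3LYP-D3(BJ)/def2-SVP, serves both levels; all energies are electronic energies in the gas phase. This step's reaction energy is -28.2 kcal/mol at M06-2X/def2-TZVP and -32.9 kcal/mol at ωB97M-V/def2-TZVP: the reaction energy shifts by -4.7 kcal/mol. Over 317 counted steps of this class, the shift has its median at -4.1 kcal/mol; -4.7 kcal/mol to -3.5 kcal/mol holds eight of ten; among those counted, this step lies at the lower end of that span. For a further step in this class, take 4.1 kcal/mol off its reaction energy at M06-2X/def2-TZVP to estimate the one at ωB97M-V/def2-TZVP; 0.6 kcal/mol is the margin, that span's farthest reach from its median; it is the shift's spread that the margin measures: how near either level comes to the true value is another matter. Applied to this step, the rule turns -28.2 kcal/mol into -32.3 kcal/mol (less 4.1 kcal/mol), against -32.9 kcal/mol at ωB97M-V/def2-TZVP; the difference, 0.6 kcal/mol, is inside the margin.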